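What did the forecaster have to go on? It had the two reactants, `C=[CH:4]OC(=O)O` and `O=[C:6]=[O:5]`, the product `C=[C:4](OC(=O)O)[C:6](=O)[OH:5]`, the bonds that change, and the method and medium. It had no energy, no length and no bond order from any calculation.

What do the drawn structures demand? C4 carries H4 and the oxygen of the carbonic acid group in the reactant. In the product C4 carries C6, and the former H4 sits on O5. C6-C4 forms, O5-H4 forms and C4-H4 breaks. C6-O5, drawn double in the reactant, drops to a single bond. The four reacting atoms C4, H4, O5 and C6 make up a ring of four at the saddle point.

How high did the forecaster expect the barrier to be? The forecaster reasoned that nothing would separate the hydrogen transfer from the carbon-carbon bond making, since it saw no base, no metal and no polar medium. It thought that a vinylic hydrogen would not be acidic, and that the carbon of the second reactant would be a weak electrophile. A ring of four reacting atoms without a catalyst was expected to carry antibonding character, so the forecaster expected a very large barrier. The forecaster judged that the oxygen substituent on C4 would feed electron density to the terminal carbon of the alkene more than to C4. Its pull on C4 was expected to loosen the bond to H4 while making C4 a poorer nucleophile, so the forecaster expected the substituent's net effect to be small.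

Where did the forecaster place the saddle point? The forecaster reasoned that the bonds given up and the bonds gained should roughly balance, so the transition state should be central. The forecaster thought that the hydrogen transfer would run in front of the carbon-carbon bond, so that C6-C4 should be long and only partly made. O5-H4 was expected to be stretched compared with a finished hydroxyl bond, and the forecaster thought it would be clearly engaged.

What does the geometry look like? The calculation gives 1.82 Å for C6-C4 and 1.34 Å for O5-H4 and 1.34 Å for C4-H4 at the transition state.

How far have the bonds changed there? A word on terms: by bond order is meant the Wiberg bond order in the IAO basis, by charge the IAO charge, at B3LYP-D3(BJ)/def2-SVP on the data set's geometries. The calculation gives C6-C4 with a bond order of 0.51 at the transition state, O5-H4 with a bond order of 0.30 and C4-H4 with a bond order of 0.41. For the carbon-oxygen bond inside the ring it gives C6-O5 with a bond order of 1.41. On the shares of change: C6-C4 has made 54% of its change in bond order, and C4-H4 has made 57% of its change in bond order. For the bond to oxygen, O5-H4 has made 36% of its change in bond order. Over the three, on average the three forming and breaking bonds stand at 49% of their change in bond order. On these shares, the guess that the hydrogen transfer would run in front does not hold: C4-H4 is about level with C6-C4, and O5-H4 lags behind both.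

How are the charges spread over the ring? The calculation puts 0.58 e on C6 and -0.48 e on O5, with 0.33 e on H4.

What about the energies? For these, the level is B3LYP-D3/TZVP in the gas phase and the energies are given in electronic energy, unless something else is named; a barrier is counted from the separate reactants, each as the data set optimised it on its own. Bond orders and charges are ours, at B3LYP-D3(BJ)/def2-SVP on the geometries of the RGD1 data set; the energies are that set's own, at B3LYP-D3/TZVP; the set assigned the saddle point to this reaction with a trained classifier, and it reports no path followed from it at a DFT level. The calculation gives a barrier in electronic energy at B3LYP-D3/TZVP in the gas phase (above the separate reactants, each as the data set optimised it on its own) that comes to 79.5 kcal/mol. Between the two sides it gives a reaction energy of 9.7 kcal/mol in electronic energy at B3LYP-D3/TZVP in the gas phase (between the molecules of the two sides, each as the data set optimised it on its own). For the way back it gives a reverse barrier of 69.8 kcal/mol in electronic energy at B3LYP-D3/TZVP in the gas phase (above the product as the data set optimised it on its own).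

What became of each item? On the barrier: the blind forecast of 65.0 kcal/mol for the barrier in electronic energy at B3LYP-D3/TZVP in the gas phase (above the separate reactants, each as the data set optimised it on its own) lies 14.5 kcal/mol under the calculated value. On the position of the saddle point: the blind forecast that the transition state would be central holds: the saddle point is central. On the carbon-carbon distance: the blind forecast of 2.00 Å for C6-C4 at the transition state is 0.18 Å longer than the calculated value. On the oxygen-hydrogen distance: the forecast of 1.35 Å for O5-H4 is 0.01 Å longer than the calculated value and counts as a hit.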